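The groups at the reacting atoms can be read from the drawing of `Brc1ccc[n:5]c1.Clc1ccc([C:3](=[O:2])[O:9][OH:8])cc1>>Brc1ccc[n+:5]([O-:8])c1.Clc1ccc([C:3]([OH:2])=[O:9])cc1`: a ring nitrogen on one side, a peroxy group on a carbonyl carbon on the other. As drawn, from left to right, this step is an oxidation of a pyridine at nitrogen to its N-oxide by a peracid. In the pyridine, N5 is a six-membered ring atom that bears no hydrogen. Its two neighbours are ring carbons with one hydrogen each, and one of these is joined to the carbon that carries the bromine. In the peracid, C3 stands on a benzene ring with a chlorine para to that attachment. C3 has a double bond to O2 and a single bond to O9; O9 is joined to O8, and O8 bears H8. Two bonds form and two break. N5-O8 forms, and the oxygen taken up by the ring nitrogen is O8, the peroxy oxygen that is not attached to C3. O8-O9 breaks, and O8-H8 breaks as well. H8-O2 forms, placing the hydrogen on the oxygen that was the carbonyl oxygen of the peracid. O9-C3 rises to a double bond, and C3-O2 drops to a single bond. In the products, N5 carries a positive formal charge and O8 a negative one, and the group at C3 is a carboxylic acid whose carbonyl oxygen is O9. On geometries from B3LYP-D3(BJ)/def2-SVP throughout: electronic energies in the gas phase, with barriers from the separated molecules. This step's barrier is 14.9 kcal/mol at B3LYP/def2-SVP and 12.1 kcal/mol at B3LYP-D3(BJ)/def2-SVP: it moves by -2.8 kcal/mol. Computed alike, 58 steps of its class show a median move of -2.9 kcal/mol; eight of ten moves range from -5.2 kcal/mol to -2.7 kcal/mol: this step lies inside that span. For a next step of this class computed alike, add the class's median to its barrier at B3LYP/def2-SVP and allow 2.3 kcal/mol either way for the barrier at B3LYP-D3(BJ)/def2-SVP: eight of ten or more of the counted steps lay inside. With no median added, this step's two barriers, 14.9 kcal/mol and 12.1 kcal/mol, are 2.8 kcal/mol apart; the class's median added gives a sum of 12.0 kcal/mol, 0.1 kcal/mol away: within the allowance. The 58 steps counted include this step.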